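Student: How high is the barrier of this step, and how far does the number differ from one level of theory to the next?

Tutor: Begin with the ring of reacting atoms at the saddle point, and with the reaction as drawn: `COc1ccc([CH:9]=[N+:3]=[N-:6])cc1.FC(F)(F)OC[C:8]#[CH:5]>>COc1ccc([C@@H:9]2[N:3]=[N:6][C:8](COC(F)(F)F)=[CH:5]2)cc1`. At the saddle point that ring has five atoms: C9, N3 and N6 from the diazo compound, C8 and C5 from the alkyne. On the left, C9 is the diazo carbon and bears the methoxyphenyl ring and one hydrogen, while N6 stands at the end of the diazo unit. C5 is the alkyne carbon that bears a hydrogen, and C8 bears the methylene carrying the trifluoromethoxy group. Two bonds form, C9-C5 and N6-C8. C9-N3 drops to a single bond, and C5-C8 stands as a double bond in the product.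

As drawn, from left to right, this step is a 1,3-dipolar cycloaddition of a diazo compound to an alkyne.

The saddle point and the minima on both sides were optimised at B3LYP-D3(BJ)/def2-SVP, and every other level here is a single point on those structures. So there are two questions to put to each level. How high is the saddle point above the two separated molecules? What energy does the whole step have?

The level is B3LYP-D3(BJ)/def2-SVP in the gas phase, the energies are given in electronic energy and a barrier is counted from the separated molecules, unless something else is named. For the saddle point, the calculation finds a barrier of 8.7 kcal/mol above the separated molecules, in electronic energy at B3LYP-D3(BJ)/def2-SVP in the gas phase. The whole step has a reaction energy that comes to -53.0 kcal/mol between the separate, relaxed molecules of the two sides, in electronic energy at B3LYP-D3(BJ)/def2-SVP in the gas phase.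

Now put the same two questions to PBE0-D3(BJ)/def2-SVP. The saddle point stands at a barrier of 8.0 kcal/mol above the separated molecules, in electronic energy at PBE0-D3(BJ)/def2-SVP//B3LYP-D3(BJ)/def2-SVP in the gas phase. The whole step comes out with a reaction energy that comes to -61.7 kcal/mol between the separate, relaxed molecules of the two sides, in electronic energy at PBE0-D3(BJ)/def2-SVP//B3LYP-D3(BJ)/def2-SVP in the gas phase. How does this barrier stand against the one from the level of the geometry? Going from B3LYP-D3(BJ)/def2-SVP to PBE0-D3(BJ)/def2-SVP//B3LYP-D3(BJ)/def2-SVP, in electronic energy in the gas phase, moves the barrier, counted from the separated molecules, by 0.7 kcal/mol: the two values count as about the same.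

The third level is ωB97X-D/def2-SVP. Here the saddle point has a barrier of 11.8 kcal/mol above the separated molecules, in electronic energy at ωB97X-D/def2-SVP//B3LYP-D3(BJ)/def2-SVP in the gas phase. For the whole step there is a reaction energy that comes to -59.8 kcal/mol between the separate, relaxed molecules of the two sides, in electronic energy at ωB97X-D/def2-SVP//B3LYP-D3(BJ)/def2-SVP in the gas phase. Set against the level of the geometry once more, going from B3LYP-D3(BJ)/def2-SVP to ωB97X-D/def2-SVP//B3LYP-D3(BJ)/def2-SVP, in electronic energy in the gas phase, raises the barrier, counted from the separated molecules, by 3.1 kcal/mol.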